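`C/[CH:5]=[CH:4]/[CH:2]=[CH2:8].COC(=O)[CH:1]=[CH2:3]>>COC(=O)[C@@H:1]1[CH2:8][CH:2]=[CH:4][C@H:5](C)[CH2:3]1`

`CC(=O)O/[CH:5]=[CH:4]/[CH:2]=[CH2:8].COC(=O)[CH:1]=[CH2:3]>>COC(=O)[C@@H:1]1[CH2:8][CH:2]=[CH:4][C@H:5](OC(C)=O)[CH2:3]1`

The pair shown is made of two reactions of a single class: from left to right as drawn, a Diels-Alder reaction each time.

One group is exchanged between the two reactions: where the methyl member has a methyl group on C5, the acetoxy member has an acetoxy group, bound to C5 through an oxygen atom. The left-hand side of each reaction holds two separate molecules. One is a diene, an open chain of four carbons, C5, C4, C2 and C8, with double bonds at C4-C5 and C8-C2. The other is the dienophile, with a double bond at C1-C3 and a methoxycarbonyl group on C1. The right-hand side of each reaction holds one molecule, built on a carbon ring of six atoms, running C1, C8, C2, C4, C5, C3. In both members the new bonds are C8-C1 and C5-C3. C8-C2, C4-C5 and C1-C3 each drop to a single bond, and C2-C4 rises to a double bond. The exchanged group therefore stands directly on an atom whose bonds change, on each side: on the left-hand side on C5 as a chain end of the diene, and on the right-hand side on C5 as a ring atom bonded to C3 and C4.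

Gas phase and electronic energy are common to the four reaction energies; two reaction energies within 1.0 kcal/mol of each other are too close to call; otherwise the more negative one is named as the lower; structures are not part of the comparison: reactants and products are those optimised at B3LYP-D3(BJ)/def2-SVP for both levels; right-hand side less left-hand side, taken between the separate, relaxed molecules of the two sides: that is either member's reaction energy.

At B3LYP-D3(BJ)/def2-SVP the reaction energy of the methyl member is -43.7 kcal/mol and that of the acetoxy member -46.9 kcal/mol; the acetoxy member's reaction energy is the lower of the two, by 3.2 kcal/mol.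

For the reaction energy at B3LYP-D3(BJ)/def2-TZVP the calculation returns -36.2 kcal/mol for the methyl member and -37.6 kcal/mol for the acetoxy member: the acetoxy member is lower in reaction energy by 1.4 kcal/mol.

The difference, the acetoxy member's reaction energy less the methyl member's, is what a formal exchange would cost or give: the acetoxy member's reaction forwards together with the methyl member's backwards.

From B3LYP-D3(BJ)/def2-SVP to B3LYP-D3(BJ)/def2-TZVP, +7.5 kcal/mol is the shift of the methyl member's reaction energy and +9.3 kcal/mol that of the acetoxy member's; the difference between the two changes by 1.8 kcal/mol, from -3.2 kcal/mol to -1.4 kcal/mol.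

In this class, where 3,580 pairs of 3,825 reactions are counted, signs aside, the median is 7.7 kcal/mol for a reaction energy's shift and 0.4 kcal/mol for a difference's change, and 0.9 kcal/mol bounds the change in eight pairs out of ten; a lower member is named at B3LYP-D3(BJ)/def2-SVP in 2,304 pairs; at B3LYP-D3(BJ)/def2-TZVP that member stays lower in 2,049, gives way in 27, and the call is too close in 228; this pair is part of that count.

If the pair is a new one of this class, take the difference as it stands at B3LYP-D3(BJ)/def2-SVP and use that value at B3LYP-D3(BJ)/def2-TZVP: eight pairs out of ten stay within 0.9 kcal/mol; of the 2,304 ranked pairs the ranking survives in 2,049; the 0.4 kcal/mol of a difference compares with 7.7 kcal/mol for a reaction energy on its own: at least double; the counts compare one setting with the other and give no verdict on either level.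

This pair: a change of 1.8 kcal/mol in the difference, outside the 0.9 kcal/mol that covers eight pairs in ten; at B3LYP-D3(BJ)/def2-SVP as at B3LYP-D3(BJ)/def2-TZVP, the lower reaction energy belongs to the acetoxy member.

How often such an estimate holds was counted on some computed cases of the class; for further cases it may hold less often.

On the same geometries the more reliable ωB97M-V/def2-TZVP gives reaction energies of -45.2 kcal/mol for the methyl member and -47.7 kcal/mol for the acetoxy member.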